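Let us begin with the ring of atoms in which the bonds change: at the saddle point of this step, the reacting atoms form a ring of five atoms. Which atoms are they? You can read them off the reaction as drawn, `[CH:3]#[N+:2][NH-:8].C[C:5](C1CC1)=[CH2:7]>>C[C@:5]1(C2CC2)[CH:3]=[N:2][NH:8][CH2:7]1`. The step drawn here, read from left to right, is a 1,3-dipolar cycloaddition of a nitrile imine to an alkene. The five atoms are C3, N2 and N8 from one molecule, and C5 and C7 from the other.

Take the nitrile imine, `[CH:3]#[N+:2][NH-:8]`, and walk along its chain. C3 carries one hydrogen and is joined to N2 by a triple bond as drawn. N2 bears the positive formal charge. N8 carries one hydrogen and the negative formal charge. You will find no other group on this chain, at either end or in the middle.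

Now the alkene, `C[C:5](C1CC1)=[CH2:7]`. Its double bond joins C5 and C7. What sits on these two carbons? C7 is a methylene end, with two hydrogens and nothing else. C5 carries two groups, a methyl group and a cyclopropyl group, and it carries no hydrogen. The two ends of the double bond therefore look quite different, as drawn.

Which bonds must form? Two of them: C3-C5 forms, and N8-C7 forms. You see that the carbon end of the chain goes to the carbon with the two groups, and the nitrogen end goes to the methylene end. What happens to the bonds already there? C5-C7 drops to a single bond. C3-N2 is a triple bond on the left and a double bond on the right. No bond is lost as drawn.

Look at the product, `C[C@:5]1(C2CC2)[CH:3]=[N:2][NH:8][CH2:7]1`, and check each atom. The atoms C5, C3, N2, N8 and C7 are closed into a ring. C3 keeps its hydrogen and stands in a double bond to N2. N8 keeps its hydrogen, and C7 keeps both of its hydrogens. C5 now has four carbon neighbours: C3, C7, the methyl carbon and a carbon of the cyclopropyl group. Both groups stay on C5 throughout, and the formal charges of the left side are gone.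

How far have the two new bonds come at the saddle point?

At B3LYP-D3(BJ)/def2-SVP in the gas phase: electronic energies, counted from the complex of the two partners; a bond's progress is the share made of its change in Wiberg bond order between the path's two ends. The barrier comes to 13.8 kcal/mol, the reaction energy to -53.5 kcal/mol. At the saddle point C3-C5 measures 2.28 Å (bond order 0.26) and N8-C7 measures 2.40 Å (bond order 0.24). The 273 steps of its class, computed alike, have a median of 23% for how far the two forming bonds have come at the saddle point, and eight of ten lie between 19% and 26%; here it is 26% on the mean: this step lies at the upper edge of that span, within a point of its end. These steps split at their median reaction energy, -56.0 kcal/mol: the more downhill half has its saddle points at a median of 22%, the other half at 25%: in this class the bonds have come less far at the saddle points of the more downhill steps; this step is of the less downhill half. Over 87 classes computed alike the classes' saddle points lie at a median of 27% in the most downhill third of the classes, by their median reaction energies (-107.9 kcal/mol to -31.5 kcal/mol), of 39% in the middle third and of 51% in the third at the uphill end (-9.5 kcal/mol to +39.7 kcal/mol); this step's class, at -56.0 kcal/mol, stands in the first third; for related steps textbooks know this direction, the more downhill the earlier the saddle point, as the Hammond postulate. On a next step of this step's class allow for 4 points to either side of the class's median: eight of ten or more of its steps lie within that; less far the more downhill that next step is.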